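At the reactant end of the path, before any bond has started to change, you have two separate molecules, and this is the reaction they enter: `COC(=O)[C:5](C#N)=[N+:1]=[N-:8].COC(=O)[CH:7]=[CH2:3]>>COC(=O)[C@:5]1(C#N)[N:1]=[N:8][CH2:3][C@@H:7]1C(=O)OC`. The step drawn here, read from left to right, is a 1,3-dipolar cycloaddition of a diazo compound to an alkene.

What are you looking at on the left? Take the diazo compound, `COC(=O)[C:5](C#N)=[N+:1]=[N-:8]`. C5 is the diazo carbon. It carries no hydrogen; it bears a methyl ester group and a cyano group, and it is doubly bonded to N1. N1 carries the formal positive charge and is doubly bonded to the terminal nitrogen N8, which carries the formal negative charge. The chain of reacting atoms in this molecule runs C5, N1, N8, with N8 at its end.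

And the other molecule? The alkene is `COC(=O)[CH:7]=[CH2:3]`. C7 bears one hydrogen and a methyl ester group. C3 is a methylene end, with two hydrogens and its double bond to C7.

Now read the arrow. Which atoms must meet? Look at the product, `COC(=O)[C@:5]1(C#N)[N:1]=[N:8][CH2:3][C@@H:7]1C(=O)OC`. C5 is joined to C7 and N8 is joined to C3, and these are the two new bonds. C5-C7 forms between the two carbons that bear the ester groups. N8-C3 forms between the terminal nitrogen and the methylene end. No bond breaks outright. C5-N1 drops to a single bond, and C7-C3 drops to a single bond. Between N1 and N8 the drawing has a double bond on both sides of the arrow, and the product carries no formal charges.

What do you have at the far end of the path, then? The product is a five-membered ring of C5, N1, N8, C3 and C7. C5 keeps its ester group and its cyano group. C7, its neighbour, keeps its ester group and its hydrogen. The two ester groups therefore stand on neighbouring ring carbons, and all three carbon substituents of the ring sit on those two atoms. C3 is a methylene group between C7 and N8, and N1 and N8 carry no substituent. Both C5 and C7 are stereocentres in the structure as drawn.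

Between these two ends lies the saddle point, where the reacting atoms form a ring of five atoms.

Counted from the complex of the two partners, the energies are electronic, at B3LYP-D3(BJ)/def2-SVP in the gas phase; how far a bond has come is measured by the share made of its change in Wiberg bond order from end to end of the path. This step's barrier is 22.9 kcal/mol and its reaction energy -9.3 kcal/mol. The saddle point has C5-C7 at 2.27 Å (bond order 0.33) and N8-C3 at 1.99 Å (bond order 0.47). On the mean the two forming bonds have come 42% of their way at the saddle point; the 657 steps of its class computed alike show a median of 34%, eight of ten between 27% and 39%: this step lies over the upper end of that span. Halved at the median of their reaction energies, -23.3 kcal/mol, these steps show a median of 32% at the saddle points of the more downhill half and of 37% in the other half: in this class the bonds have come less far at the saddle points of the more downhill steps; this step is of the less downhill half. Three classes, computed alike and ordered by their median reaction energies, each with that median and, behind it, the median of how far the bonds have come at its saddle points: a Diels-Alder reaction, 3,848 steps: -34.9 kcal/mol, 35%; this step's class, 657 steps: -23.3 kcal/mol, 34%; a loss of dihydrogen from a five-membered ring (a 1,4-elimination across the ring), 128 steps: +10.1 kcal/mol, 47%. For steps of this kind the more reliable ωB97M-V/def2-TZVP puts the reaction energy about 8 kcal/mol lower than B3LYP-D3(BJ)/def2-SVP does, which would make it about -17 kcal/mol for this step. At ωB97M-V/def2-TZVP the median reaction energy for this step's class would be about -31 kcal/mol in place of -23.3 kcal/mol.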